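A: In `C[SiH:2](C)[CH2:5]/[CH:8]=[CH:7]/C(=O)C(F)(F)F>>C[SiH:2](C)[C@H:7](C(=O)C(F)(F)F)[CH:8]=[CH2:5]`, Si2-C7 forms and Si2-C5 breaks. C5-C8 rises to a double bond and C8-C7 drops to a single bond. Read along the chain C5, C8, C7: the silicon starts on one end and finishes on the other, keeping its hydrogen and its two methyl groups.

B: And what stands on C7?

A: Here a trifluoroacetyl group. The second member is `C[SiH](C)C/C=C/C(C)(C)C`, with a tert-butyl group in that position and the rest of the molecule unchanged.

B: So the varied group sits directly on C7, an atom that gains a bond. Two questions, then. How high is the barrier in each member, and how do Si2-C7 and Si2-C5 stand at each transition state?

A: Energies come in this convention: unless something else is named, an energy here is an electronic energy at ωB97M-V/def2-TZVP on geometries from B3LYP-D3(BJ)/def2-SVP in the gas phase, and a barrier is counted from the reactant at its lowest located minimum. The calculation finds that going from the tert-butyl member to the trifluoroacetyl member lowers the barrier in electronic energy above the reactant at its lowest located minimum at ωB97M-V/def2-TZVP//B3LYP-D3(BJ)/def2-SVP in the gas phase by 10.6 kcal/mol, from 49.9 kcal/mol to 39.3 kcal/mol.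

B: Now the transition states. The group stands on C7. How long is Si2-C7 in each member?

A: In the optimised structures, Si2-C7 at the transition state of the trifluoroacetyl member, 2.41 Å, is longer than that bond at the transition state of the tert-butyl member, 2.36 Å.

B: And Si2-C5, the bond that breaks?

A: There, Si2-C5 at the transition state of the tert-butyl member, 2.33 Å, is shorter than that bond at the transition state of the trifluoroacetyl member, 2.56 Å.

B: How far has each bond come in terms of bond order?

A: For this comparison, bond orders are Wiberg bond orders in the IAO basis, at B3LYP-D3(BJ)/def2-SVP. On the forming side, the share of its change in bond order that Si2-C7 has made at the transition state of the tert-butyl member, 29%, and that at the transition state of the trifluoroacetyl member, 24%, are about the same. On the breaking side, the share of its change in bond order that Si2-C5 has made at the transition state of the tert-butyl member, 74%, is smaller than that at the transition state of the trifluoroacetyl member, 83%.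

B: Within each member, which of the two bonds is further along?

A: At the transition state of the tert-butyl member, Si2-C7 is less advanced than Si2-C5, and at the transition state of the trifluoroacetyl member, Si2-C5 is further along than Si2-C7.

B: Where along the path does each saddle point stand?

A: By position on the path, the transition state is central in both members.

B: And where does the step end?

A: Over the whole step, the reaction energy in electronic energy between the separate, relaxed molecules of the two sides at ωB97M-V/def2-TZVP//B3LYP-D3(BJ)/def2-SVP in the gas phase for the trifluoroacetyl member, 2.7 kcal/mol, is lower than that for the tert-butyl member, 4.0 kcal/mol.

B: And the Si2-C5 distance at the transition state: does it go along with the barrier in this pair?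

A: In this pair the lower barrier in electronic energy above the reactant at its lowest located minimum at ωB97M-V/def2-TZVP//B3LYP-D3(BJ)/def2-SVP in the gas phase goes with the longer Si2-C5 distance at the transition state.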